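We begin at the reactant end of the path, with the whole change drawn on the board: `CO[B:9](OC)[CH2:8]/[CH:7]=[CH:2]/c1ccccn1>>CO[B:9](OC)[C@H:2](c1ccccn1)[CH:7]=[CH2:8]`. As drawn, from left to right, this step is a 1,3-borotropic shift of an allylboron compound.

Let us read the left-hand side atom by atom. B9 carries two methoxy groups and one carbon, the methylene C8. C8 is bonded to C7, C7 is joined by a double bond to C2, and C2 carries a pyridine ring, attached through the ring carbon next to the nitrogen. That ring has six atoms, and the chain from C8 to C2 has three carbons.

On the right-hand side the same atoms stand in a new arrangement. B9 still has its two methoxy groups, but its carbon partner is now C2, which also holds the pyridine ring, a hydrogen and C7. C7 is doubly bonded to C8, which has become a methylene end. With four different groups on it, C2 is a stereocentre in the drawn product. So the boron has moved from one end of the three-carbon chain to the other.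

At boron, B9-C2 forms and B9-C8 breaks, in the same step. In the chain, C8-C7 rises to a double bond and C7-C2 drops to a single bond.

Two conventions go on the board next. The level is B3LYP-D3(BJ)/def2-SVP in the gas phase and the energies are given in electronic energy, unless something else is named; a barrier is counted from the minimum at the reactant end of the path. Further, by bond order is meant the Wiberg bond order in the IAO basis. The path has a single stage.

How far do C2 and C8 stand from B9 on the climb? In the calculation, at 25% of the stretch of the path in which the bonds change the electronic energy at B3LYP-D3(BJ)/def2-SVP in the gas phase is 26.2 kcal/mol above the minimum at the reactant end of the path, with B9-C2 at 2.23 Å (bond order 0.18), B9-C8 at 1.70 Å (0.75).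

Where does the transition state lie? The transition state lies at 51% of the stretch of the path in which the bonds change. Judged by how far the bond changes have come, the transition state is central.

How high is that saddle point? The climb comes out as a 39.2 kcal/mol barrier in electronic energy above the minimum at the reactant end of the path at B3LYP-D3(BJ)/def2-SVP in the gas phase. Beside it we write a 38.7 kcal/mol barrier in electronic energy above the minimum at the reactant end of the path at ωB97M-V/def2-TZVP//B3LYP-D3(BJ)/def2-SVP in the gas phase.

How do B9, C2 and C8 stand beyond the saddle point? On this side of the path, at 98% of the stretch of the path in which the bonds change the electronic energy at B3LYP-D3(BJ)/def2-SVP in the gas phase is 24.3 kcal/mol above the minimum at the reactant end of the path, with B9-C2 at 1.61 Å (bond order 0.84), B9-C8 at 2.59 Å (0.08). The point at 98% of that stretch is not the path's end: its energy stands 15.5 kcal/mol above the minimum at the product end of the path. We close on a reaction energy in electronic energy between the minima at the two ends of the path at B3LYP-D3(BJ)/def2-SVP in the gas phase that comes to 8.8 kcal/mol.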